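The question: for the step `CC[C:3](/[CH:6]=[N:7]/CC(=O)OC)=[N+:8]=[N-:1]>>CC[c:3]1[cH:6][n:7](CC(=O)OC)[n:1][n:8]1`, follow the path from the reactant end to the product end, and state where the transition state lies, how high the barrier is and how the new bond develops.

The step drawn here, read from left to right, is a ring closure of an alpha-diazoimine to a 1,2,3-triazole.

Start at the reactant end of the path, where the structure is `CC[C:3](/[CH:6]=[N:7]/CC(=O)OC)=[N+:8]=[N-:1]` and every bond is as drawn. C3 carries the ethyl group, the diazo unit and C6. The diazo unit runs from C3 through N8, which bears the formal positive charge, to N1, which bears the formal negative charge. C6 carries one hydrogen and is doubly bonded to N7, and N7 carries the ester chain. N7 and N1 are the two ends of an open chain of five atoms, N7, C6, C3, N8 and N1, and they are unbonded here.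

The structure at the other end is `CC[c:3]1[cH:6][n:7](CC(=O)OC)[n:1][n:8]1`, which holds a five-membered ring. The bond drawn as forming is N7-N1, and it closes the ring. In the drawn ring, C6-C3 gains double-bond character, and N7-C6 and C3-N8 each drop to a single bond. The ethyl group and the ester chain are drawn alike on both sides, so the answer can leave them aside.

For the answer, unless the sentence names something else, read every energy as electronic energy at B3LYP-D3(BJ)/def2-SVP in the gas phase and every barrier as measured from the minimum at the reactant end of the path. Charges are IAO charges and bond orders are Wiberg bond orders in the IAO basis.

Where does the transition state lie? The transition state is reached at 28% of the stretch of the path in which the bonds change.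

The bond to look at there is N7-N1, between the imine nitrogen and the end nitrogen of the diazo unit. How far apart are these two atoms at that place, and what is the energy? At 28% of the stretch of the path in which the bonds change, the electronic energy at B3LYP-D3(BJ)/def2-SVP in the gas phase is 6.9 kcal/mol above the minimum at the reactant end of the path, with N7-N1 at 2.31 Å (bond order 0.29).

How high is the barrier for the step? The calculation gives a 6.9 kcal/mol barrier in electronic energy above the minimum at the reactant end of the path at B3LYP-D3(BJ)/def2-SVP in the gas phase. Right beside it stands an 8.7 kcal/mol barrier in electronic energy above the minimum at the reactant end of the path at ωB97M-V/def2-TZVP//B3LYP-D3(BJ)/def2-SVP in the gas phase.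

Is this transition state early or late? Early or late is judged here by the bond order: the forming bond has come 19% of its way at the transition state (early under 40%, late over 60%), which makes it early; the place on the way, in per cent of the stretch, is a second measure. Along the path the bonds change in one stage.

At what place on the path is N7-N1 half changed? N7-N1 is half changed at 62% of the stretch of the path in which the bonds change.

N7 and N1 remain the atoms to look at in the next point of the path. At 98% of the stretch of the path in which the bonds change, the electronic energy at B3LYP-D3(BJ)/def2-SVP in the gas phase is 15.2 kcal/mol below the minimum at the reactant end of the path, with N7-N1 at 1.43 Å (bond order 1.15).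

At 98% of that stretch the path is not yet at its end: the energy there lies 8.7 kcal/mol above the minimum at the product end of the path. For the step as a whole, the calculation finds a reaction energy that comes to -23.9 kcal/mol in electronic energy between the minima at the two ends of the path at B3LYP-D3(BJ)/def2-SVP in the gas phase.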